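Which groups sit on the reacting atoms in `[CH2:4]=[NH+:7][CH2-:5].N#Cc1cccc([C:6]#[CH:8])c1>>N#Cc1cccc([C:6]2=[CH:8][CH2:4][NH:7][CH2:5]2)c1`? In `[CH2:4]=[NH+:7][CH2-:5]`, C4 and C5 are both methylene ends and carry hydrogens alone. C4 is double-bonded to N7 and C5 is single-bonded to it. N7 bears one hydrogen and the formal positive charge, and C5 bears the formal negative charge. In `N#Cc1cccc([C:6]#[CH:8])c1`, C8 carries one hydrogen, and C6 carries a benzene ring with a cyano group meta to the alkyne. C8-C6 is a triple bond.

The step drawn here, read from left to right, is a 1,3-dipolar cycloaddition of an azomethine ylide to an alkyne.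

What stands on the product side? `N#Cc1cccc([C:6]2=[CH:8][CH2:4][NH:7][CH2:5]2)c1` is an uncharged ring of five atoms, four carbons and one nitrogen, and the cyano-substituted benzene ring hangs on C6.

Which bonds are new? C4-C8 forms, joining one methylene end to the alkyne carbon that bears hydrogen. C5-C6 forms, joining the other methylene end to the alkyne carbon that bears the benzene ring.

Which bonds are gone? No bond breaks. C4-N7 drops to a single bond, and C8-C6 drops to a double bond. N7 and C5 carry no formal charge in the product.

One set of geometries, optimised at B3LYP-D3(BJ)/def2-SVP, serves both levels; electronic energies in the gas phase are used throughout; reaction energies are differences between the separate, relaxed molecules of the two sides. For this step the calculation gives a reaction energy of -84.3 kcal/mol at M06-2X/def2-TZVP and of -88.2 kcal/mol at ωB97M-V/def2-TZVP: a shift of -3.9 kcal/mol. Among the 482 steps counted for this class, the median shift is -5.5 kcal/mol, with eight of ten between -6.7 kcal/mol and -4.3 kcal/mol; this step, one of those counted, lies over that span. For a further step in this class, its reaction energy at M06-2X/def2-TZVP less 5.5 kcal/mol stands for the one at ωB97M-V/def2-TZVP, give or take 1.2 kcal/mol, as far as that span reaches from the median; the margin tells how well the one level can stand in for the other in this class, not how accurate either is. Worked on this step, -84.3 kcal/mol less 5.5 kcal/mol makes -89.8 kcal/mol; the calculation at ωB97M-V/def2-TZVP has -88.2 kcal/mol, a gap of 1.6 kcal/mol, outside the margin.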